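`FC(F)(F)c1ccc([C:8](=[O:5])[N-:4][N+:6]#[C:7]c2ccccc2)cc1`

The bonds to make and to change are C7-O5, N4-C8, C7-N6 and C8-O5, in this reaction: `FC(F)(F)c1ccc([C:8](=[O:5])[N-:4][N+:6]#[C:7]c2ccccc2)cc1>>FC(F)(F)c1ccc(-[c:8]2[o:5][c:7](-c3ccccc3)[n:6][n:4]2)cc1`. The step drawn here, read from left to right, is a ring closure of an N-acyl nitrile imine to a 1,3,4-oxadiazole.

The reactant is a single open-chain molecule with two benzene rings, one at each end. The ring on the left of the drawing carries a trifluoromethyl group, and para to that group it carries C8. C8 is a carbonyl carbon, double-bonded to O5 and single-bonded to N4. N4 carries the formal negative charge and has N6 as its neighbour. N6 carries the formal positive charge and is triple-bonded to C7. C7 carries an unsubstituted phenyl ring. The two formal charges stand on adjacent nitrogens, and the molecule as a whole is neutral. None of the atoms O5, C8, N4, N6 and C7 bears a hydrogen. These five atoms form a chain with O5 at one end and C7 at the other.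

One bond is new: C7-O5 forms, joining the carbonyl oxygen to the carbon of the triple bond. Nothing breaks as drawn. The other three bonds on the list change their order. C8-O5 drops to a single bond. N4-C8 rises to a double bond. C7-N6 goes from a triple bond to a double bond. Neither benzene ring has a bond on this list, and neither does the trifluoromethyl group.

The product is a neutral five-membered ring with no formal charges, in which O5 links C7 and C8, C8 bears the trifluoromethyl-substituted ring and C7 bears the phenyl ring.

Counted from the reactant at its lowest located minimum; in this class one molecule passes through the saddle point; all at B3LYP-D3(BJ)/def2-SVP, geometries and harmonic frequencies too, as an ideal gas at 298.15 K and 1 atm. From electronic to Gibbs free energy a barrier adds three changes: zero-point energy, thermal enthalpy, and entropy times minus the temperature. In electronic energy 6.7 kcal/mol, in free energy 7.4 kcal/mol: this reaction's correction comes to +0.7 kcal/mol. By itself the entropy term is +1.7 kcal/mol: on one molecule's way to the saddle point, translation and nearly all rotation stay as they were. 97 reactions counted for the class: a median correction of +0.8 kcal/mol, four in five between +0.4 kcal/mol and +1.4 kcal/mol; here it lies inside that range. For a further reaction of the class: its electronic barrier plus 0.8 kcal/mol, margin 0.6 kcal/mol: enough in at least four of five counted reactions. Here: 6.7 kcal/mol plus 0.8 kcal/mol makes 7.5 kcal/mol, against 7.4 kcal/mol computed: 0.1 kcal/mol apart, inside the margin.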